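Begin with what the forecaster had on the desk: the structures and the bonds that change, and no number of the calculation. You get the same view here: `[nH]1nc(Nc2cccc(c2)OC)c(C#N)c1/[NH+:6]=[C:1](\C)c1ccc(cc1)F.[cH:5]1[c:3]([nH:7]cc1)C.O(P([O-])(=O)Oc1ccccc1)c1ccccc1>>c1(Nc2c(C#N)c([NH:6][C@:1](C)([C@@H:5]3C=C[NH+:7]=[C:3]3C)c3ccc(F)cc3)[nH]n2)cc(OC)ccc1.c1(ccccc1)OP([O-])(Oc1ccccc1)=O`.

What can you read off it? On the left, C1 carries a double bond to N6, which bears the positive charge, and C1 also holds a methyl group and a phenyl ring bearing fluorine. N6 is bonded to a pyrazole ring, and the cyano group stands on the ring carbon next to the one bearing N6. In the pyrrole reactant, C3 bears the methyl group and lies between C5 and N7. On the right, one bond forms, C1-C5, and C5 keeps its hydrogen. N6-C1 drops to a single bond, C5-C3 drops to a single bond, C3-N7 turns into a double bond, and the positive charge stands on N7. The diphenyl phosphate appears on both sides, unchanged.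

In kind, the step is an addition of an indole or pyrrole to an iminium ion, with a phosphate beside both.

How high should the barrier be? The forecaster judged the electrophile to be only moderately activated. It reasoned that the aryl ring and the methyl group would stabilise the iminium. The forecaster pictured the phosphate binding tightly to the hydrogen on N6, and it expected a strongly stabilised ion pair. Positive charge would have to shift from N6 onto the pyrrole ring. The forecaster argued that this shift would be poorly rewarded unless the phosphate also engaged the hydrogen on N7. The pyrrole ring giving up its aromatic character should add to the cost. The forecaster expected C1-C5 to remain long at the saddle point.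

Now turn to the calculation.

The source of both energies and geometries is a neural network potential, OrbMol v2. The zero is the starting minimum, in gas-phase free energy (Grimme's treatment of low modes, 298 K, 1 atm), save where noted; in that minimum the molecules lie together as one complex.

So how high is the climb? The computation yields a 20.7 kcal/mol barrier; the blind guess of 18.0 kcal/mol for the barrier ended up 2.7 kcal/mol too low. Next comes a 13.2 kcal/mol reaction energy from start to end of the path, where the products remain together as an ion pair. One initial conformer stands behind the barrier.

What does the transition state look like? GFN2-xTB provided the bond orders, of Wiberg's kind. Around C1, the computed structure shows a bond order of 0.51 for C1-C5 in the transition structure and a bond order of 1.20 for N6-C1. Inside the pyrrole ring you find a bond order of 1.18 for C5-C3 and a bond order of 1.44 for C3-N7.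

And how long is the new bond? The computed structures give a C1-C5 distance of 1.58 Å at the path's end. Set beside it stands a C1-C5 distance of 1.91 Å at the saddle; the forecast of 2.10 Å for C1-C5 lay 0.19 Å too long. The potential mimics ωB97M-V with def2-TZVPD. The energy of the saddle point was raised by four tenths of a kcal/mol, a shift fitted to DFT on steps of this kind.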